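The forecaster could see the two drawn structures, the list of bonds that change, the method and the medium. It could see no energy, no length and no bond order from the calculation.

What do the structures say? The open reactant `N/[C:7]([C:6](O)=[O:8])=[CH:2]\O` is a chain of four reacting atoms: O8 is double-bonded to C6, C6 is joined to C7, and C7 is double-bonded to C2. C7 bears the amino group, while C2 and C6 each bear a hydroxyl group. In the product `N[C:7]1=[C:6](O)[O:8][CH:2]1O` the two ends of that chain are joined, so a ring of four atoms closes. C2-O8 forms. C7-C2 drops to a single bond, C6-C7 rises to a double bond, and C6-O8 drops to a single bond. As drawn, one bond is made and none is broken.

How high should the climb be? The forecaster reasoned that the product gives up the conjugation of the carbonyl group with the alkene and trades a strong double bond to oxygen for a single one, inside a small ring. It thought that the amino and hydroxyl groups would help O8 approach C2, but that they would also stabilise the open chain. From this the forecaster expected a costly closure and a high barrier.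

Where on the path should the transition state lie? The forecaster assumed that the step costs energy overall. It reasoned that the chain would have to twist, and that C2 would have to pyramidalise, before the new bond pays anything back. It therefore expected a late transition state, and it expected the forming bond to be short for a forming bond.

What does the calculation give for the geometry? At the saddle point the reacting atoms form the ring of four, and the calculation gives C2-O8 at 1.88 Å at the transition state. The closed ring has C2-O8 at 1.53 Å at the product end of the path. On the course of the closure, the path runs in one stage.

How far have the bonds changed there? For what comes next, the charges are IAO charges and the bond orders are of Wiberg's kind, in the IAO basis, at B3LYP-D3(BJ)/def2-SVP. The calculation finds a C2-O8 bond order of 0.48 at the transition state, and C2-O8 has covered 59% of the way to its product bond order. Along the old chain it finds a C7-C2 bond order of 1.06, a C6-C7 bond order of 1.42 and a C6-O8 bond order of 1.24.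

What does the closure cost? Here energies are given in electronic energy at ωB97M-V/def2-TZVP//B3LYP-D3(BJ)/def2-SVP in the gas phase, unless something else is named, and a barrier is counted from the minimum at the reactant end of the path. The calculation gives a barrier of 52.0 kcal/mol in electronic energy above the minimum at the reactant end of the path at ωB97M-V/def2-TZVP//B3LYP-D3(BJ)/def2-SVP in the gas phase. For the whole step it gives a reaction energy of 45.1 kcal/mol in electronic energy between the minima at the two ends of the path at ωB97M-V/def2-TZVP//B3LYP-D3(BJ)/def2-SVP in the gas phase.

Now the verdicts, item by item. On the length of the new bond: the blind forecast of 1.95 Å for C2-O8 at the transition state came out 0.07 Å too long, which counts as a hit. On the place of the saddle point along the path: the blind forecast that the transition state would be late does not hold: the transition state is central. On the height of the climb: the blind forecast of 42.0 kcal/mol for the barrier in electronic energy above the minimum at the reactant end of the path at ωB97M-V/def2-TZVP//B3LYP-D3(BJ)/def2-SVP in the gas phase came out 10.0 kcal/mol too low.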